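Let us start with what we have on the board: `c1coc([C:4]#[CH:7])c1.C[BH:8]C>>C[B:8](C)/[CH:7]=[CH:4]/c1ccco1`. C4 carries the furan ring, a ring of five atoms with one oxygen. C7, at the end of the alkyne, carries only its own hydrogen. On the other partner, B8 carries two methyl groups and the hydrogen of the B8-H8 bond. Reading across the arrow, C7-B8 and C4-H8 form and B8-H8 breaks, and C7-C4, drawn triple on the left, is drawn double on the right. The boron ends up on the carbon that has no ring on it, and the hydrogen ends up on the carbon that bears the furan ring.

As drawn, from left to right, this step is a hydroboration of an alkyne by a free monomeric borane, boron and hydrogen adding to one side over four centres.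

We locate the saddle point and the minima on both sides at B3LYP-D3(BJ)/def2-SVP, in the gas phase. Every other level we discuss is a single point on those geometries. That leaves us with plain questions. How high is the barrier at each level? What does each level give for the reaction energy? And how far does each barrier stand from the one at the geometry's own level?

Before we write anything down, a word on the convention: Energies are given in electronic energy at B3LYP-D3(BJ)/def2-SVP in the gas phase, unless something else is named, and a barrier is counted from the separated molecules. For the step on the board, the calculation finds a 2.2 kcal/mol barrier in electronic energy above the separated molecules at B3LYP-D3(BJ)/def2-SVP in the gas phase. Now we keep the geometries and change the level. The first single point comes out as a 7.7 kcal/mol barrier in electronic energy above the separated molecules at B3LYP/6-31G(d)//B3LYP-D3(BJ)/def2-SVP in the gas phase. The next entry on the board is a 5.4 kcal/mol barrier in electronic energy above the separated molecules at M06-2X/6-311+G(d,p)//B3LYP-D3(BJ)/def2-SVP in the gas phase. Then we write down a 4.3 kcal/mol barrier in electronic energy above the separated molecules at ωB97M-V/def2-TZVP//B3LYP-D3(BJ)/def2-SVP in the gas phase. Two entries remain, one functional with two basis sets. The first of them is a 4.9 kcal/mol barrier in electronic energy above the separated molecules at ωB97X-D/6-311+G(d,p)//B3LYP-D3(BJ)/def2-SVP in the gas phase. Its partner entry is a 4.9 kcal/mol barrier in electronic energy above the separated molecules at ωB97X-D/def2-TZVP//B3LYP-D3(BJ)/def2-SVP in the gas phase.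

Now the two ends of the step, in a column of their own. We begin with a -58.6 kcal/mol reaction energy in electronic energy between the separate, relaxed molecules of the two sides at B3LYP-D3(BJ)/def2-SVP in the gas phase. Beneath it we write a -53.9 kcal/mol reaction energy in electronic energy between the separate, relaxed molecules of the two sides at B3LYP/6-31G(d)//B3LYP-D3(BJ)/def2-SVP in the gas phase. The column continues with a -54.0 kcal/mol reaction energy in electronic energy between the separate, relaxed molecules of the two sides at M06-2X/6-311+G(d,p)//B3LYP-D3(BJ)/def2-SVP in the gas phase. After that comes a -54.4 kcal/mol reaction energy in electronic energy between the separate, relaxed molecules of the two sides at ωB97M-V/def2-TZVP//B3LYP-D3(BJ)/def2-SVP in the gas phase. The final pair of entries is a -56.2 kcal/mol reaction energy in electronic energy between the separate, relaxed molecules of the two sides at ωB97X-D/6-311+G(d,p)//B3LYP-D3(BJ)/def2-SVP in the gas phase, and then a -55.6 kcal/mol reaction energy in electronic energy between the separate, relaxed molecules of the two sides at ωB97X-D/def2-TZVP//B3LYP-D3(BJ)/def2-SVP in the gas phase.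

Back to the barriers, and to the gap between each single point and the geometry's own level, taking the levels in the same order as before. We begin at the top of the column: in electronic energy in the gas phase, the change from B3LYP-D3(BJ)/def2-SVP to B3LYP/6-31G(d)//B3LYP-D3(BJ)/def2-SVP raises the barrier, counted from the separated molecules, by 5.5 kcal/mol. On the next line, in electronic energy in the gas phase, the change from B3LYP-D3(BJ)/def2-SVP to M06-2X/6-311+G(d,p)//B3LYP-D3(BJ)/def2-SVP raises the barrier, counted from the separated molecules, by 3.2 kcal/mol. The line beneath it reads the same way: in electronic energy in the gas phase, the change from B3LYP-D3(BJ)/def2-SVP to ωB97M-V/def2-TZVP//B3LYP-D3(BJ)/def2-SVP raises the barrier, counted from the separated molecules, by 2.1 kcal/mol. For the first basis set of the remaining pair, in electronic energy in the gas phase, the change from B3LYP-D3(BJ)/def2-SVP to ωB97X-D/6-311+G(d,p)//B3LYP-D3(BJ)/def2-SVP raises the barrier, counted from the separated molecules, by 2.7 kcal/mol. And for the second, in electronic energy in the gas phase, the change from B3LYP-D3(BJ)/def2-SVP to ωB97X-D/def2-TZVP//B3LYP-D3(BJ)/def2-SVP raises the barrier, counted from the separated molecules, by 2.7 kcal/mol.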